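We start by writing the step on the board: `COC(=O)C[NH2+:8][BH3-:7].C[C:3](C(F)F)=[O:4]>>COC(=O)C[NH:8][BH2:7].C[C@@H:3](C(F)F)[OH:4]`. The forecaster reasoned that the difluoromethyl group beside the carbonyl should make C3 more electrophilic and ease the arrival of the hydride. The ester-bearing carbon on nitrogen was thought to pull density from the boron hydrides and make them somewhat less hydridic. The forecaster concluded that an activated ketone and a mildly deactivated donor should give a barrier somewhat below that of an unsubstituted amine-borane with a simple dialkyl ketone. The forecaster expected the hydride motion to lead and the proton motion to lag. It reasoned that the nitrogen hydrogen would become strongly acidic only once boron began to lose its hydride and negative charge built on oxygen. The transition state should therefore show B7-H7 stretched and H8-O4 still long. The forecaster reasoned that a strongly exothermic step should avoid a late transition state. A stretched B7-H7 beside an incomplete proton transfer should then make it central.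

The step drawn here, read from left to right, is a transfer of two hydrogens from an amine borane to a carbonyl group. Partner A is `[BH3-:7][NH2+:8]CC(=O)OC`, which bears B7, H8, H7 and N8, and partner B is `C[C:3](=[O:4])C(F)F`, which bears C3 and O4. On the board, N8 is bonded to B7, H8 is on N8 and H7 is on B7. N8 also bears a methylene carbon, and that carbon bears the methyl ester group. C3 carries a methyl group and the difluoromethyl group, and it is double-bonded to O4. Two bonds form, H8-O4 and H7-C3. Two bonds break, H8-N8 and B7-H7. C3-O4 drops to a single bond.

Let us look at the top of the pass. The calculation locates a structure with a single imaginary frequency of 599i cm-1. The path has a single stage. Inside that mode, of the stretching of the four forming and breaking bonds in the imaginary mode, H7-C3 makes up 49%.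

For the bond from boron to H7 we write down B7-H7 measuring 1.23 Å at the reactant end of the path and beside it B7-H7 measuring 1.36 Å at the transition state. On this bond, the forecast of 1.38 Å for B7-H7 was 0.02 Å too long, which counts as a hit. Now the bond that H8 must make: we note H8-O4 measuring 0.97 Å at the product end of the path and then H8-O4 measuring 1.42 Å at the transition state. The forecast of 1.45 Å for H8-O4 was 0.03 Å too long, which counts as a hit. The two bonds still on the board are H7-C3 measuring 1.40 Å and H8-N8 measuring 1.12 Å.

We are ready to talk about energy, and we fix the ground: here the level is ωB97M-V/def2-TZVP//B3LYP-D3(BJ)/def2-SVP in the gas phase, energies are told in electronic energy and a barrier is measured from the separated molecules, save where something else is named. Over the whole step the calculation has a reaction energy of -24.5 kcal/mol at ωB97M-V/def2-TZVP//B3LYP-D3(BJ)/def2-SVP in the gas phase, in electronic energy, between the separate, relaxed molecules of the two sides. For the pass itself we write a barrier of 2.8 kcal/mol at ωB97M-V/def2-TZVP//B3LYP-D3(BJ)/def2-SVP in the gas phase, in electronic energy, above the separated molecules. The blind forecast of 12.0 kcal/mol for the barrier in electronic energy above the separated molecules at ωB97M-V/def2-TZVP//B3LYP-D3(BJ)/def2-SVP in the gas phase was 9.2 kcal/mol too high.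

What does the pass cost each partner? The electronic distortion energy of partner A at B3LYP-D3(BJ)/def2-SVP in the gas phase, 17.2 kcal/mol, and that of partner B, 16.7 kcal/mol, are about the same. Opposite those two numbers on the board we put an electronic interaction energy of -38.7 kcal/mol between the two distorted partners at the transition state at B3LYP-D3(BJ)/def2-SVP in the gas phase. Now the frontier orbitals of the two partners. The gap from the HOMO of partner B to the LUMO of partner A at B3LYP-D3(BJ)/def2-SVP, 6.9 eV, is larger than the gap from the HOMO of partner A to the LUMO of partner B at B3LYP-D3(BJ)/def2-SVP, 6.0 eV.

We fix our terms for charge and for how far a bond has come: the charges are IAO charges and the bond orders are of Wiberg's kind, in the IAO basis, at B3LYP-D3(BJ)/def2-SVP. Across the pair, partner A has given up 0.29 e of charge at the transition state, and partner B has taken up 0.29 e of charge at the transition state. For the two bonds at H7, B7-H7 has made 46% of its change in bond order at the transition state, and H7-C3 has made 43% of its change in bond order. For the two bonds at H8, H8-O4 has made 27% of its change in bond order, and H8-N8 has made 26% of its change in bond order. Along the path H8-O4 and H8-N8 change together. The four forming and breaking bonds have made 36% of their change in bond order on average at the transition state, with a synchronicity of 0.83 at the transition state.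

Where does all of this place the top of the pass? The blind forecast that the transition state would be central does not hold: this is an early transition state.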